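`C[Si](C)(C)[N:2]=[N+:6]=[N-:3].COC[CH:9]=[CH2:5]>>COC[C@H:9]1[N:3]=[N:6][N:2]([Si](C)(C)C)[CH2:5]1`

`CC(C)(C)[N:2]=[N+:6]=[N-:3].COC[CH:9]=[CH2:5]>>COC[C@H:9]1[N:3]=[N:6][N:2](C(C)(C)C)[CH2:5]1`

The pair shown is made of two reactions of a single class: from left to right as drawn, a 1,3-dipolar cycloaddition of an azide to an alkene each time.

One thing changes between the two drawings: the group on N2, trimethylsilyl in the trimethylsilyl member, tert-butyl in the tert-butyl member. Left-hand side of each: two separate molecules. One is the azide, a chain N2, N6, N3 with a formal plus on N6 and a formal minus on N3. The other is the alkene, with its double bond C5-C9, where C5 is the bare methylene end and C9 carries the methoxymethyl chain. Right-hand side of each: one molecule, a ring of five atoms, running N2, N6, N3, C9, C5, drawn with no formal charges. New on the right, in both members: N2-C5 and N3-C9, which form. Gone on the right: the double bond N2-N6, which drops to a single bond, and the double bond C5-C9, which drops to a single bond as well. The changed group sits directly on N2, an atom whose bonds change, on both sides. On the left N2 is the end of the azide chain, bonded to the group and to N6. On the right N2 is a ring atom bonded to the group, N6 and C5.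

Either member's reaction energy is a difference between the separate, relaxed molecules of the two sides: right-hand side less left-hand side; lower means more negative or less positive, and a lower member is named only where the two differ by more than 1.0 kcal/mol; the four numbers rest on the structures optimised at B3LYP-D3(BJ)/def2-SVP; neither the kind of energy nor the medium changes: each number is an electronic reaction energy in the gas phase.

At B3LYP-D3(BJ)/def2-SVP the reaction energy of the trimethylsilyl member is -23.6 kcal/mol and that of the tert-butyl member -28.3 kcal/mol, so that the tert-butyl member lies 4.7 kcal/mol lower.

At B3LYP-D3(BJ)/def2-TZVP, -16.2 kcal/mol is computed as the reaction energy of the trimethylsilyl member, -20.5 kcal/mol as that of the tert-butyl member, so that the tert-butyl member lies 4.3 kcal/mol lower.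

Subtracting the trimethylsilyl member's reaction energy from the tert-butyl member's gives the energy of a formal exchange: the tert-butyl member's reaction forwards, the trimethylsilyl member's backwards.

Putting B3LYP-D3(BJ)/def2-TZVP in place of B3LYP-D3(BJ)/def2-SVP shifts the trimethylsilyl member's reaction energy by +7.4 kcal/mol and the tert-butyl member's by +7.8 kcal/mol; the difference was -4.7 kcal/mol and becomes -4.3 kcal/mol: a change of 0.4 kcal/mol.

In this class, where 490 pairs of 505 reactions are counted, signs aside, the median is 6.8 kcal/mol for a reaction energy's shift and 0.4 kcal/mol for a difference's change, and 0.9 kcal/mol bounds the change in eight pairs out of ten; 350 pairs can be ranked at B3LYP-D3(BJ)/def2-SVP, and at B3LYP-D3(BJ)/def2-TZVP the ranking is unchanged in 299, reversed in 1 and lost, as too close, in 50; that count includes this pair.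

For one more pair from the class, the difference at B3LYP-D3(BJ)/def2-SVP is kept as the estimate at B3LYP-D3(BJ)/def2-TZVP, with 0.9 kcal/mol either way covering eight cases out of ten; the lower member stays the lower in 299 of 350 pairs that can be ranked; for a single reaction energy the median shift is 6.8 kcal/mol, two times the difference's 0.4 kcal/mol or more; whether either level is right in itself, these counts do not say.

The rule, applied to this pair, misses by 0.4 kcal/mol, within the 0.9 kcal/mol allowed; and the tert-butyl member keeps the lower reaction energy from B3LYP-D3(BJ)/def2-SVP to B3LYP-D3(BJ)/def2-TZVP.

How often such an estimate holds was counted on some computed cases of the class; for further cases it may hold less often.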